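`c1ccc(O[C:7]([CH:1]=[C:6]=[O:5])=[O:4])cc1.C1C[C:2](=[O:9])C1`

The bonds to be made are O4-C2 and C6-O9, in the reaction `c1ccc(O[C:7]([CH:1]=[C:6]=[O:5])=[O:4])cc1.C1C[C:2](=[O:9])C1>>c1ccc(O[C:7]2=[CH:1][C:6](=[O:5])[O:9][C:2]3(CCC3)[O:4]2)cc1`. The step drawn here, read from left to right, is a [4+2] cycloaddition of an alpha-oxoketene with a carbonyl compound to a 1,3-dioxin-4-one.

What are the two molecules? The first, `[O:5]=[C:6]=[CH:1][C:7](=[O:4])Oc1ccccc1`, is a ketene: C6 carries O5 in a double bond and is joined by a second double bond to C1. C1 bears one hydrogen and is joined by a single bond to C7, the carbonyl carbon of a phenyl ester. C7 carries O4 in a double bond and the phenoxy oxygen in a single bond. The second, `[O:9]=[C:2]1CCC1`, is cyclobutanone: C2 is the carbonyl carbon of a four-membered ring, and O9 is its oxygen.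

Which atoms meet which? O4, the ester carbonyl oxygen, bonds to C2, the ketone carbon. O9, the ketone oxygen, bonds to C6, the ketene carbon. Two bonds form, and as drawn none breaks.

What happens to the bonds already there? C2-O9 drops to a single bond, and so does O4-C7. C1-C6 also drops to a single bond, while C7-C1 rises to a double bond.

What is new in the product, `[O:5]=[C:6]1[CH:1]=[C:7](Oc2ccccc2)[O:4][C:2]2(CCC2)[O:9]1`? It holds a six-membered ring of O4, C7, C1, C6, O9 and C2. C2 now bears both O4 and O9 and still belongs to the four-membered ring, so it is a spiro centre. C7 bears O4 and the phenoxy group, and C6 bears O9 and its carbonyl oxygen O5.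

Geometries from B3LYP-D3(BJ)/def2-SVP; on them electronic energies in the gas phase, barriers from the complex of the two partners. From the separated molecules this step's barrier at B3LYP/def2-SVP reads 6.2 kcal/mol; they first bind to a complex 3.0 kcal/mol below them, and from that complex the barriers here are counted. The depth of the complex is no sharp number here: in a double-zeta basis close partners borrow each other's basis functions, and that lowers both the complex and the transition state by a few kcal/mol against the separated molecules.

From B3LYP/def2-SVP to B3LYP-D3(BJ)/def2-SVP this step's barrier goes from 9.2 kcal/mol to 9.4 kcal/mol: by +0.2 kcal/mol. Of its class 248 steps are computed alike: for them that move has a median of -0.7 kcal/mol, and eight of ten lie between -1.7 kcal/mol and +1.4 kcal/mol: this step lies inside that span. The barrier at B3LYP/def2-SVP with the class's median added came within 2.1 kcal/mol of the barrier at B3LYP-D3(BJ)/def2-SVP in eight of ten or more of these steps: allow for as much on a next step of the class. On this step itself 9.2 kcal/mol with the median added gives 8.5 kcal/mol, 0.9 kcal/mol from the 9.4 kcal/mol at B3LYP-D3(BJ)/def2-SVP: within that allowance; taken as it is, the barrier at B3LYP/def2-SVP misses that at B3LYP-D3(BJ)/def2-SVP by 0.2 kcal/mol; this step is itself among the 248 steps counted.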